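Student: How high is the barrier of this step, and how far does that number differ from one level of theory to another?

Tutor: Start with the drawing, before any energy. The reaction as drawn is `CC(=O)[N:7]=[S@:4](c1cccnc1)[CH2:2][C:3](C)=[CH2:6]>>CC(=O)[N:7]([CH2:6][C:3](C)=[CH2:2])[S:4]c1cccnc1`. On the left, sulfur S4 carries three groups: a pyridine ring bonded through a ring carbon, the methylene carbon C2, and N7, which is double-bonded to S4 and bears an acetyl group. C2 is bonded to C3, and C3 carries a methyl group and a double bond to the terminal methylene carbon C6. On the right, N7 holds the acetyl group, S4 and C6, while S4 keeps its pyridine ring and has lost C2. So C2-S4 breaks and C6-N7 is the new bond. In the same step, C6-C3 and S4-N7 each drop to a single bond and C3-C2 rises to a double bond. The allyl unit now sits on nitrogen through the carbon at its other end.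

The step drawn here, read from left to right, is a [2,3] rearrangement of an allyl sulfilimine to an N-allyl sulfenamide.

The saddle point and the minima on both sides were optimised at B3LYP-D3(BJ)/def2-SVP. The other two levels, B3LYP-D3(BJ)/6-31G(d) and ωB97M-V/def2-TZVP, are single points on those geometries. What does going to each of them do to the barrier of this one saddle point? And how high is that barrier at each level?

One convention comes first: unless the sentence names something else, read every energy as electronic energy at B3LYP-D3(BJ)/def2-SVP in the gas phase and every barrier as measured from the reactant at its lowest located minimum.

Begin by keeping the functional and changing the basis set. In the calculation, with B3LYP-D3(BJ)/def2-SVP as the reference, B3LYP-D3(BJ)/6-31G(d)//B3LYP-D3(BJ)/def2-SVP moves the barrier, counted from the reactant at its lowest located minimum, by no more than 0.9 kcal/mol, in electronic energy in the gas phase: the two values count as about the same. Now both the functional and the basis set change: with B3LYP-D3(BJ)/def2-SVP as the reference, ωB97M-V/def2-TZVP//B3LYP-D3(BJ)/def2-SVP gives a barrier, counted from the reactant at its lowest located minimum, that is 12.0 kcal/mol higher, in electronic energy in the gas phase.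

Now to the height of the barrier itself. As computed, one set of structures, the saddle point and the minima on both sides as optimised at B3LYP-D3(BJ)/def2-SVP, gives a barrier in electronic energy above the reactant at its lowest located minimum in the gas phase of 10.1 kcal/mol at B3LYP-D3(BJ)/def2-SVP, 11.0 kcal/mol at B3LYP-D3(BJ)/6-31G(d) and 22.1 kcal/mol at ωB97M-V/def2-TZVP.

What about the two ends of the path, `C=C(C)C[S@](=NC(C)=O)c1cccnc1` and `C=C(C)CN(Sc1cccnc1)C(C)=O`? The calculation assigns the step a reaction energy of -31.8 kcal/mol in electronic energy between the reactant and the product, each at its lowest located minimum at B3LYP-D3(BJ)/def2-SVP in the gas phase. Beside that stands a reaction energy of -28.1 kcal/mol in electronic energy between the reactant and the product, each at its lowest located minimum at B3LYP-D3(BJ)/6-31G(d)//B3LYP-D3(BJ)/def2-SVP in the gas phase. The remaining level has a reaction energy of -23.8 kcal/mol in electronic energy between the reactant and the product, each at its lowest located minimum at ωB97M-V/def2-TZVP//B3LYP-D3(BJ)/def2-SVP in the gas phase.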